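How high is the barrier of the step below, and how does the number depend on the starting point of the count, the level of theory and the medium?

Read off the drawn reaction `C[N-:2][N+:1]#[C:8]c1ccc(F)cc1.C[C:3]#[C:9]Br>>C[n:2]1[n:1][c:8](-c2ccc(F)cc2)[c:9](Br)[c:3]1C`: C8 carries a fluorinated phenyl ring, N2 carries a methyl group, and N1 stands between them with no group of its own. The formal charges lie on these nitrogens, minus on N2 and plus on N1. In the alkyne, C3 carries a methyl group and C9 carries bromine. Two new bonds form, C8-C9 and N2-C3. The product `C[c:3]1[c:9](Br)[c:8](-c2ccc(F)cc2)[n:1][n:2]1C` holds a ring of five atoms. There C9 keeps its bromine beside C8, and C3 keeps its methyl group beside N2.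

The step drawn here, read from left to right, is a 1,3-dipolar cycloaddition of a nitrile imine to an alkyne.

The forecaster judged that the nitrile imine was a high-energy, very reactive partner. A barrier would still remain because the alkyne would have to bend on the approach. For the energy of the whole step, the forecaster reasoned that two pi bonds would be traded for two sigma bonds. It expected the dipole to lose its charge separation and the new pyrazole ring to bring stabilisation, with the aryl group conjugated to it. The reaction energy should therefore be negative.

Now for the calculation: here the level is ωB97M-V/def2-TZVP//B3LYP-D3(BJ)/def2-SVP in the gas phase, energies are told in electronic energy and a barrier is measured from the separated molecules, save where something else is named. The saddle point stands at a barrier that comes to 9.2 kcal/mol in electronic energy above the separated molecules at ωB97M-V/def2-TZVP//B3LYP-D3(BJ)/def2-SVP in the gas phase. As to the height of this climb, the blind forecast of 11.0 kcal/mol for the barrier in electronic energy above the separated molecules at ωB97M-V/def2-TZVP//B3LYP-D3(BJ)/def2-SVP in the gas phase turned out 1.8 kcal/mol too high, which counts as a hit.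

Where else can the count begin? The minimum at the reactant end of the path offers a second zero, and from there the calculation has a barrier that comes to 15.1 kcal/mol in electronic energy above the complex of the two partners at ωB97M-V/def2-TZVP//B3LYP-D3(BJ)/def2-SVP in the gas phase. The two zeros can also be compared on the geometry's own level.

Counted from the complex of the two partners the barrier in electronic energy at B3LYP-D3(BJ)/def2-SVP in the gas phase is 8.2 kcal/mol higher than counted from the separated molecules. One caution: in a basis of this size each partner borrows the other's basis functions once the two are close, which lowers the complex and the transition state by a few kcal/mol against the separated molecules (basis-set superposition).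

The level of theory is the next thing to vary, while the structures stay as they are. Side by side, on the geometries optimised at B3LYP-D3(BJ)/def2-SVP, the saddle point's and those of the minima on both sides, the barrier in electronic energy above the separated molecules in the gas phase comes to 5.6 kcal/mol at B3LYP-D3(BJ)/def2-SVP, 10.7 kcal/mol at M06-2X/def2-TZVP, 5.7 kcal/mol at PBE0-D3(BJ)/def2-SVP, 8.9 kcal/mol at ωB97X-D/def2-SVP and 9.2 kcal/mol at ωB97M-V/def2-TZVP. Measured against the geometry's own level, from B3LYP-D3(BJ)/def2-SVP to M06-2X/def2-TZVP//B3LYP-D3(BJ)/def2-SVP the barrier, counted from the separated molecules, rises by 5.1 kcal/mol; both barriers are in electronic energy in the gas phase. The second shift to note is this one: from B3LYP-D3(BJ)/def2-SVP to ωB97X-D/def2-SVP//B3LYP-D3(BJ)/def2-SVP the barrier, counted from the separated molecules, rises by 3.3 kcal/mol; both barriers are in electronic energy in the gas phase. The third comparison stays close to its reference: from B3LYP-D3(BJ)/def2-SVP to PBE0-D3(BJ)/def2-SVP//B3LYP-D3(BJ)/def2-SVP the barrier, counted from the separated molecules, moves by 0.1 kcal/mol: the two values count as about the same; both barriers are in electronic energy in the gas phase.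

The medium comes last, and each solvent appears in two models. For acetonitrile, at B3LYP-D3(BJ)/def2-SVP, in electronic energy, a conductor-like polarizable continuum model of acetonitrile in place of the gas phase raises the barrier, counted from the separated molecules, by 1.5 kcal/mol; at B3LYP-D3(BJ)/def2-SVP, in electronic energy, the SMD (solvation model based on density) continuum model of acetonitrile in place of the gas phase raises the barrier, counted from the separated molecules, by 1.3 kcal/mol. For toluene, at B3LYP-D3(BJ)/def2-SVP, in electronic energy, a conductor-like polarizable continuum model of toluene in place of the gas phase moves the barrier, counted from the separated molecules, by 0.8 kcal/mol: the two values count as about the same; at B3LYP-D3(BJ)/def2-SVP, in electronic energy, the SMD (solvation model based on density) continuum model of toluene in place of the gas phase raises the barrier, counted from the separated molecules, by 1.1 kcal/mol.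

The step leads on to the product. It has a -117.2 kcal/mol reaction energy in electronic energy between the separate, relaxed molecules of the two sides at ωB97M-V/def2-TZVP//B3LYP-D3(BJ)/def2-SVP in the gas phase. The blind forecast of -78.0 kcal/mol for the reaction energy in electronic energy between the separate, relaxed molecules of the two sides at ωB97M-V/def2-TZVP//B3LYP-D3(BJ)/def2-SVP in the gas phase turned out 39.2 kcal/mol too high. The path has a -111.3 kcal/mol reaction energy in electronic energy between the minima at the two ends of the path at ωB97M-V/def2-TZVP//B3LYP-D3(BJ)/def2-SVP in the gas phase. The path also shows a -106.5 kcal/mol reaction energy in electronic energy between the minima at the two ends of the path at B3LYP-D3(BJ)/def2-SVP in the gas phase.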